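`Fc1ccc([CH2:5]/[CH:11]=[CH:4]\[CH:10]=[CH:7]/[CH:2]=[CH2:9])cc1>>Fc1ccc(/[CH:5]=[CH:11]/[CH:4]=[CH:10]\[CH:7]=[CH:2]/[CH3:9])cc1`

`c1ccc(C[CH2:5]/[CH:11]=[CH:4]\[CH:10]=[CH:7]/[CH:2]=[CH2:9])cc1>>c1ccc(C/[CH:5]=[CH:11]/[CH:4]=[CH:10]\[CH:7]=[CH:2]/[CH3:9])cc1`

The two reactions shown share their class: either one, taken from left to right as drawn, is a [1,7]-sigmatropic hydrogen shift.

In the 4-fluorophenyl member and the benzyl member alike, a chain of seven carbons runs through C5, C11, C4, C10, C7, C2 and C9, with C5 and C9 as its two ends. Each left-hand side is an open-chain triene: C5 is a saturated carbon carrying H5, a second hydrogen and the varied group, and C9 is a terminal methylene carbon. Each right-hand side is again an open-chain triene: C5 is now a doubly bonded carbon carrying the varied group, and C9 is a methyl carbon carrying the former H5. The H5-C9 bond forms and the H5-C5 bond breaks. C5-C11, C4-C10 and C7-C2 each rises to a double bond; C11-C4, C10-C7 and C2-C9 each drops to a single bond. The one group changed is the one on C5. In the 4-fluorophenyl member, a benzene ring with fluorine para to C5 is bonded directly to C5, an atom whose bonds change, on both sides. In the benzyl member, a methylene carbon stands on C5 on both sides, and this methylene separates an unsubstituted phenyl ring from C5. C9, six bonds along the chain from C5, carries no part of either group.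

Only the medium changes; the reaction energies stay electronic and at B3LYP-D3(BJ)/def2-SVP; reactants and products keep their gas-phase structures, and the solvent model is applied to these in a single-point calculation; reaction energies are ranked with their signs, the more negative being the lower, and not ranked at 1.0 kcal/mol or less apart; both reaction energies are defined alike: the difference between the reactant and the product, each at its lowest located minimum, with the left-hand side subtracted.

The 4-fluorophenyl member has a reaction energy of -7.8 kcal/mol in the gas phase, the benzyl member one of -1.9 kcal/mol: the 4-fluorophenyl member is lower in reaction energy by 5.9 kcal/mol.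

The reaction energies in a conductor-like polarizable continuum model of acetonitrile are -8.0 kcal/mol (the 4-fluorophenyl member) and -1.9 kcal/mol (the benzyl member); the difference comes to 6.1 kcal/mol, and the lower value belongs to the 4-fluorophenyl member.

Subtracting the 4-fluorophenyl member's reaction energy from the benzyl member's gives the energy of a formal exchange: the benzyl member's reaction forwards, the 4-fluorophenyl member's backwards.

The shifts from the gas phase to the conductor-like model of acetonitrile are -0.2 kcal/mol (the 4-fluorophenyl member) and 0.0 kcal/mol (the benzyl member); the difference reads +5.9 kcal/mol in the gas phase and +6.1 kcal/mol in the conductor-like model of acetonitrile and so changes by 0.2 kcal/mol.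

Within the class (140 counted pairs from 63 reactions), signs aside, the median is 0.2 kcal/mol for a reaction energy's shift and 0.2 kcal/mol for a difference's change, and 0.6 kcal/mol bounds the change in eight pairs out of ten; a lower member is named in the gas phase in 90 pairs; in the conductor-like model of acetonitrile that member stays lower in 87, gives way in none, and the call is too close in 3; this pair was itself counted.

On a further pair from this class, estimate the difference in the conductor-like model of acetonitrile by the one in the gas phase; eight times out of ten the two lie within 0.6 kcal/mol; the lower member stays the lower in 87 of 90 pairs that can be ranked; for a single reaction energy the median shift, 0.2 kcal/mol, is not above the 0.2 kcal/mol by which a difference changes; what is measured is the change of medium, not the error of the continuum model.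

Held against that rule, this pair's difference changes by 0.2 kcal/mol, within the rule's 0.6 kcal/mol; the 4-fluorophenyl member stays the lower member, in the gas phase and in the conductor-like model of acetonitrile.

How often such an estimate holds was counted on some computed cases of the class; for further cases it may hold less often.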